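`CC[N:1]=[N+:8]=[N-:4].c1coc(C[C:9]#[CH:7])n1`

The ring in which the bonds change has five atoms, N1, N8 and N4 of the azide and C9 and C7 of the alkyne, in the reaction `CC[N:1]=[N+:8]=[N-:4].c1coc(C[C:9]#[CH:7])n1>>CC[n:1]1[n:8][n:4][c:9](Cc2ncco2)[cH:7]1`. The azide is ethyl azide: an ethyl group sits on N1, N8 is the middle nitrogen with a formal positive charge, and N4 is the terminal nitrogen with a formal negative charge. The alkyne is a terminal one, with its triple bond between C9 and C7. C7 is the end carbon and bears a hydrogen; C9 is the inner carbon and bears a methylene group. That methylene group links the triple bond to an oxazole ring, at the ring carbon that stands between the ring oxygen and the ring nitrogen. In the cycloaddition, the terminal atoms of the azide add across the triple bond: N1 gains a new bond to C7, and N4 gains a new bond to C9. The product has a new triazole ring of five atoms, in which N1 carries the ethyl group, C9 the methylene group and C7 its hydrogen, while N8 and N4 carry no substituent.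

The numbers of 37 reactions of our own computing, each, as drawn, a 1,3-dipolar cycloaddition of an azide to an alkyne, stand together on a card (a summary in numbers, counted over reactions of one class) of this reaction's class; they all pair an azide with a terminal alkyne; where a reaction has more than one path, the card counts the one that bonds the substituted carbon of the alkyne to the terminal nitrogen of the azide. The card's reactions differ from one another in the group on the azide's nitrogen and the group on the methylene carbon beside a terminal triple bond; in all else that is drawn they are alike. The setting: electronic energy, ωB97M-V/def2-TZVP//B3LYP-D3(BJ)/def2-SVP, the gas phase; a barrier is measured from the separated molecules. Eight of ten barriers of the card lie between 17.6 kcal/mol and 20.5 kcal/mol; the median is 19.4 kcal/mol. Tried on its own members, each left out in turn, the median of the others misses the calculated barrier by 0.8 kcal/mol on the mean; 89% of these estimates lie within two kcal/mol. Estimated from the other members alone, this reaction's barrier is 19.4 kcal/mol. Computed, this reaction's barrier comes to 18.9 kcal/mol. This reaction's barrier falls inside the span of eight of ten of the card's barriers. The estimate is 0.5 kcal/mol too high; this miss is smaller than the card's mean error, 0.8 kcal/mol. At the saddle point, N1-C7: between 2.15 Å and 2.21 Å in eight of ten of the card's reactions, 2.18 Å by the card's estimate, 2.18 Å in the calculation; N4-C9: between 2.17 Å and 2.24 Å in eight of ten of the card's reactions, 2.20 Å by the card's estimate, 2.21 Å in the calculation. To within 0.03 Å the two forming bonds are equally long in the card's estimate and in the calculation alike.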